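Which bonds change when this open chain closes to a ring, and what should I allow for when I quote its barrier?

Start with the groups on the reacting atoms, read from the reaction as drawn: `Fc1cc(F)cc([C:4](=[CH2:1])[N-:8][N+:5]#[C:7]c2ccccc2)c1>>Fc1cc(F)cc([C:4]2=[N:8][N:5]=[C:7](c3ccccc3)[CH2:1]2)c1`. As drawn, from left to right, this step is a 1,5-electrocyclisation of an N-vinyl nitrile imine. C7 carries a plain phenyl ring and bears no hydrogen. C4 carries a phenyl ring with two fluorine atoms, each meta to C4, and it bears no hydrogen either. C1 is a methylene end with two hydrogens, and its one bond to a heavy atom is the bond to C4. N8 and N5 carry no substituent at all.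

Now read the reactant, `[CH2:1]=[C:4]([N-:8][N+:5]#[C:7]c1ccccc1)c1cc(F)cc(F)c1`, along its chain of five atoms: C1, C4, N8, N5 and C7. C1 and C4 share a double bond, C4 and N8 a single bond, N8 and N5 a single bond, and N5 and C7 a triple bond. N8 bears a formal negative charge and N5 a formal positive charge, and these two charges cancel. C1 and C7 are the two ends of this chain.

Those two ends meet: C7-C1 forms as a new bond. C4-C1 drops to a single bond. N8-C4 rises to a double bond. C7-N5 drops to a double bond. The remaining changes are all changes of drawn order, and no bond breaks.

The product, `Fc1cc(F)cc([C:4]2=[N:8][N:5]=[C:7](c3ccccc3)[CH2:1]2)c1`, is a five-membered ring of C1, C4, N8, N5 and C7, uncharged as drawn, with the methylene C1 now bonded to both C4 and C7, the fluorinated ring on C4 and the phenyl ring on C7.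

On geometries from B3LYP-D3(BJ)/def2-SVP throughout: electronic energies in the gas phase, with barriers from the reactant at its lowest located minimum. From B3LYP-D3(BJ)/def2-SVP to ωB97M-V/def2-TZVP this step's barrier goes from 16.5 kcal/mol to 13.3 kcal/mol: by -3.2 kcal/mol. Among the 100 steps of its class computed alike the median move is -3.4 kcal/mol; between -4.6 kcal/mol and -2.9 kcal/mol lie eight of ten: this step lies inside that span. For a next step of this class computed alike: add the class's median to the barrier at B3LYP-D3(BJ)/def2-SVP and allow for 1.2 kcal/mol: in eight of ten or more of these steps the sum lay that near the barrier at ωB97M-V/def2-TZVP. This step's own sum, 13.1 kcal/mol, misses its barrier at ωB97M-V/def2-TZVP by 0.2 kcal/mol: within the allowance; without the median added the miss is 3.2 kcal/mol; this step is one of the 100 steps counted.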